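`C[C@:6]12NC[N@H+:8]1[CH-:2]2`

Before any number is believed, ask what it has to answer. The ring in which the bonds change has three atoms: C6, N8 and C2. In the reactant `C[C@:6]12NC[N@H+:8]1[CH-:2]2` the three are joined to one another. C6 also carries a methyl group and a second nitrogen, and that nitrogen is linked through a methylene group back to N8, so the small ring shares its N8-C6 edge with a ring of four atoms. N8 is drawn with a positive formal charge and one hydrogen, C2 with a negative formal charge and one hydrogen.

In the product `C[C:6]1=[CH:2][NH:8]CN1` only a ring of five atoms is left. N8-C6 breaks, and the two formal charges are gone from the drawing. C6-C2, a single bond in the reactant, rises to a double bond. N8 stays bonded to C2, which now takes the place of the lost edge.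

What has to be known? How high is the climb? Where on the way does the transition state lie? How long is the breaking bond at a given point, and what is left of it there? Does the path have one stage or several?

Each of these needs a convention to be fixed. For the energies: what follows is electronic energy at B3LYP-D3(BJ)/def2-SVP in the gas phase wherever nothing else is named, with each barrier counted from the minimum at the reactant end of the path. For the bonding: the charges are IAO charges and the bond orders are of Wiberg's kind, in the IAO basis.

The question of stages is taken at the outset, and the path runs in one stage.

Now the height of the climb. The calculation gives a barrier of 5.8 kcal/mol in electronic energy above the minimum at the reactant end of the path at B3LYP-D3(BJ)/def2-SVP in the gas phase. A sceptic asks for a second opinion on the same geometries, and there the calculation gives a barrier of 6.6 kcal/mol in electronic energy above the minimum at the reactant end of the path at ωB97M-V/def2-TZVP//B3LYP-D3(BJ)/def2-SVP in the gas phase.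

Where does this top stand on the way from the bicycle to the single ring? According to the calculation, the transition state comes at 32% of the stretch of the path in which the bonds change. How is that to be judged against the bond changes themselves? Here judged by how far the bond changes have come, the transition state is early.

Past the top, the thing to look at is the shared edge of the two rings. How long is it, what bond order remains, and where does the energy stand relative to the starting minimum? The calculation finds that at 52% of the stretch of the path in which the bonds change the electronic energy at B3LYP-D3(BJ)/def2-SVP in the gas phase is 3.2 kcal/mol above the minimum at the reactant end of the path, with N8-C6 at 1.82 Å (bond order 0.45).

What is still open is the end of the stretch. Look once again at the distance between N8 and C6, at the bond order that remains between them, and at the energy of the opened ring. The calculation finds that at 99% of that stretch the energy is -18.2 kcal/mol, with N8-C6 at 2.05 Å (bond order 0.10).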